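The bonds to make and break in `C[S@@:8](=[N:5]C(=O)CC#N)[C:7](C)(C)[CH3:9]>>C[S:8][NH:5]C(=O)CC#N.C[C:7](C)=[CH2:9]` are H9-N5, which forms, and H9-C9 and C7-S8, which break.

The step drawn here, read from left to right, is a syn elimination of a sulfilimine over five centres, the nitrogen taking the beta hydrogen, giving an alkene and a sulfenamide.

What sits at the reacting atoms of the reactant `C[S@@:8](=[N:5]C(=O)CC#N)[C:7](C)(C)[CH3:9]`? S8 is a stereocentre as drawn, and it carries three groups: a methyl group, a tert-butyl group joined through C7, and N5 by a double bond. C7 is a quaternary carbon bearing two methyl groups and C9, a third methyl carbon. H9 is one of the three hydrogens on C9. N5 bears an acyl group, a carbonyl carbon joined through a methylene to a cyano group.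

What is new in the two products? In the sulfenamide `C[S:8][NH:5]C(=O)CC#N`, N5 now bears the former H9, and the sulfur-nitrogen bond is drawn single, with S8 holding only its methyl group and N5. In the alkene `[CH2:9]=[C:7](C)C`, C9-C7 rises to a double bond, and C9 is now a methylene end.

Both barriers are electronic energies in the gas phase, counted from the reactant at its lowest located minimum, on geometries from B3LYP-D3(BJ)/def2-SVP. From B3LYP/def2-SVP to B3LYP-D3(BJ)/def2-SVP this step's barrier goes from 20.4 kcal/mol to 20.2 kcal/mol: by -0.2 kcal/mol. Its class, 95 steps computed alike, has a median of 0.0 kcal/mol for that change, with eight of ten from -0.8 kcal/mol to +0.8 kcal/mol: this step lies inside that span. At 0.0 kcal/mol the class's median move adds little, so the allowance matters most; for a next step of this class computed alike, add the class's median to its barrier at B3LYP/def2-SVP and allow 0.8 kcal/mol either way for the barrier at B3LYP-D3(BJ)/def2-SVP: among the steps counted the allowance covered eight of ten or more. The bare distance between this step's two barriers is 0.2 kcal/mol; counting the median in, the sum is 20.4 kcal/mol, the distance 0.2 kcal/mol: within the allowance. This step is itself among the 95 steps counted. This step's barrier is better taken from ωB97M-V/def2-TZVP, which on the same geometries gives 32.3 kcal/mol.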